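`O=c1o[cH:7][cH:8][cH:2][c:3]1C(F)(F)F.FC(F)(F)[C:9]#[CH:1]>>O=C1O[C@H:7]2[CH:8]=[CH:2][C@:3]1(C(F)(F)F)[CH:1]=[C:9]2C(F)(F)F`

`O=c1o[cH:7][cH:8][cH:2][c:3]1C(F)(F)F.C1CC1[C:9]#[CH:1]>>O=C1O[C@H:7]2[CH:8]=[CH:2][C@:3]1(C(F)(F)F)[CH:1]=[C:9]2C1CC1`

The two reactions drawn here belong to one class: read from left to right, each is a Diels-Alder reaction of a 2-pyrone with an alkyne.

What stays the same in both reactions is the diene, `O=c1o[cH:7][cH:8][cH:2][c:3]1C(F)(F)F`: a pyrone, a six-membered ring of five carbons and one oxygen, with a carbonyl carbon bonded to the ring oxygen. A trifluoromethyl group stands on the ring carbon at the other side of the carbonyl carbon. That ring carbon is C3, and the chain runs on through C2 and C8 to C7, which is bonded to the ring oxygen. The partner in each reaction is a terminal alkyne, with hydrogen on C1 and the one changed group on C9. In the trifluoromethyl member that group is trifluoromethyl; in the cyclopropyl member it is cyclopropyl. It stands directly on a reacting atom, C9. In both members two bonds form, C3-C1 and C7-C9, and the drawing shows none breaking. C2-C8 rises to a double bond, while C3-C2 and C8-C7 drop to single bonds. C1-C9, a triple bond in the alkyne, is a double bond in the product. Each product is a bicycle with C3 and C7 as its bridgeheads, linked by three bridges of two atoms each: the carbonyl carbon with the ring oxygen, C2 with C8, and C1 with C9.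

No lower barrier is named where the two lie within 1.0 kcal/mol; no structure is optimised anew for the other kind of energy: geometries and harmonic frequencies are those of B3LYP-D3(BJ)/def2-SVP; the two barriers have one kind of zero: the separated molecules; the level B3LYP-D3(BJ)/def2-SVP and the gas phase hold for every barrier here; 298.15 K and 1 atm, ideal gas, are the conditions of the free energies; at the saddle point the two molecules move as one: of two molecules' translation and rotation only one molecule's is left, and the free energy counts that loss where the electronic energy does not.

In electronic energy, the trifluoromethyl member has a barrier of 14.3 kcal/mol and the cyclopropyl member one of 18.2 kcal/mol: the two lie 3.9 kcal/mol apart, and the trifluoromethyl member has the lower barrier.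

In free energy one finds a barrier of 27.6 kcal/mol for the trifluoromethyl member and of 31.9 kcal/mol for the cyclopropyl member; the gap is 4.3 kcal/mol, and the lower barrier is the trifluoromethyl member's.

The barriers move by +13.3 kcal/mol for the trifluoromethyl member and by +13.7 kcal/mol for the cyclopropyl member between electronic energy and free energy; the gap between the two, counted as the cyclopropyl member's barrier less the trifluoromethyl member's, changes from +3.9 kcal/mol to +4.3 kcal/mol, by 0.4 kcal/mol.

Taking the counted pairs of the class together, 533 pairs of 315 reactions, the sizes of the moves have these medians: 13.3 kcal/mol for a barrier, 0.6 kcal/mol for a gap; for eight of ten gaps the move is 1.9 kcal/mol or less; the order that is called in electronic energy, in 344 pairs, stands in free energy in 265, is turned round in 4 and is too close to call in 75; the count holds this pair too.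

With a further pair of the class in view, what the gap is in electronic energy serves as the estimate in free energy, and 1.9 kcal/mol is what eight of ten keep within; a single barrier is another matter: its median move, 13.3 kcal/mol, is at least twice the gap's, 0.6 kcal/mol; these numbers are on the change of the kind of energy alone, not on how true the harmonic treatment is.

Worked on this pair: a move of 0.4 kcal/mol, within the 1.9 kcal/mol that eight of ten keep; the pair's order holds: the trifluoromethyl member has the lower barrier in electronic energy and in free energy.

How often such an estimate holds was counted on some computed cases of the class; for further cases it may hold less often.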